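Which bonds have to be made and broken? Read them off the drawn step: `C[c:1]1nc[cH:7][n:4][n:2]1.CS[C:9]#[C:8]C>>CS[c:9]1[c:1](C)nc[cH:7][c:8]1C.[N:4]#[N:2]`. Two bonds have to form, C1-C9 and C7-C8, and two have to break, C1-N2 and N4-C7. Now look at where those atoms sit. On the left you have a six-membered ring with three nitrogens. In that ring C1 carries the methyl group, C7 carries a hydrogen, and N2 and N4 are bonded to each other. The partner is a chain built around a triple bond between C9 and C8, with the methylthio group on C9 and a methyl group on C8. What becomes of N2 and N4? They leave bonded to each other, as dinitrogen. The product on the right has a six-membered ring with one nitrogen. In that ring C9 stands where N2 stood, and C8 stands where N4 stood.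

What kind of step is this? The step drawn here, read from left to right, is a Diels-Alder reaction of a triazine or pyridazine with an alkyne in which dinitrogen leaves in the same kinetic step. From the saddle point the path followed at this level leads down to the aromatic ring and N2 and passes the bicyclic adduct's geometry without stopping at a minimum.

How high is the barrier, and how far does that number differ from one level of theory to another? Both questions are still open. The saddle point and the minima on both sides were optimised at B3LYP-D3(BJ)/def2-SVP in the gas phase. Each of the four other levels is a single point on those geometries. For everything that comes next, energies are given in electronic energy at B3LYP-D3(BJ)/def2-SVP in the gas phase, unless something else is named, and a barrier is counted from the separated molecules.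

What does each of the four do to the barrier? Begin with the first of them. Going from B3LYP-D3(BJ)/def2-SVP to B3LYP/6-31G(d)//B3LYP-D3(BJ)/def2-SVP, in electronic energy in the gas phase, raises the barrier, counted from the separated molecules, by 11.1 kcal/mol. Now keep the geometries and change the level again. Going from B3LYP-D3(BJ)/def2-SVP to B3LYP-D3(BJ)/def2-TZVP//B3LYP-D3(BJ)/def2-SVP, in electronic energy in the gas phase, raises the barrier, counted from the separated molecules, by 3.4 kcal/mol. Two levels remain, and you can take them in turn. Going from B3LYP-D3(BJ)/def2-SVP to ωB97X-D/6-311+G(d,p)//B3LYP-D3(BJ)/def2-SVP, in electronic energy in the gas phase, raises the barrier, counted from the separated molecules, by 6.1 kcal/mol. The last single point completes the set. Going from B3LYP-D3(BJ)/def2-SVP to ωB97X-D/def2-TZVP//B3LYP-D3(BJ)/def2-SVP, in electronic energy in the gas phase, raises the barrier, counted from the separated molecules, by 8.3 kcal/mol.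

With the shifts told, how high is the barrier itself at each level? With the saddle point and the minima on both sides kept as optimised at B3LYP-D3(BJ)/def2-SVP, the barrier in electronic energy above the separated molecules in the gas phase comes to 20.2 kcal/mol at B3LYP-D3(BJ)/def2-SVP, 31.3 kcal/mol at B3LYP/6-31G(d), 23.6 kcal/mol at B3LYP-D3(BJ)/def2-TZVP, 26.3 kcal/mol at ωB97X-D/6-311+G(d,p) and 28.5 kcal/mol at ωB97X-D/def2-TZVP.

Now the reaction energies, between the two ends of the step. The calculation arrives at a reaction energy of -94.0 kcal/mol in electronic energy between the separate, relaxed molecules of the two sides at B3LYP-D3(BJ)/def2-SVP in the gas phase. The first two single points give a reaction energy of -87.4 kcal/mol in electronic energy between the separate, relaxed molecules of the two sides at B3LYP/6-31G(d)//B3LYP-D3(BJ)/def2-SVP in the gas phase and a reaction energy of -92.2 kcal/mol in electronic energy between the separate, relaxed molecules of the two sides at B3LYP-D3(BJ)/def2-TZVP//B3LYP-D3(BJ)/def2-SVP in the gas phase. The remaining two give a reaction energy of -95.6 kcal/mol in electronic energy between the separate, relaxed molecules of the two sides at ωB97X-D/6-311+G(d,p)//B3LYP-D3(BJ)/def2-SVP in the gas phase and a reaction energy of -93.9 kcal/mol in electronic energy between the separate, relaxed molecules of the two sides at ωB97X-D/def2-TZVP//B3LYP-D3(BJ)/def2-SVP in the gas phase.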